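The first thought on seeing the structures goes to the reaction they make up: `C[C:3](N)=[C:6](C)C.C[C:1](=O)[NH2:8]>>C[C:1](=O)[C:6](C)(C)[C:3](C)(N)[NH2:8]`. Partner A is `C[C:1]([NH2:8])=O`, which bears C1 and N8, and partner B is `C[C:6](C)=[C:3](C)N`, which bears C3 and C6. C1 of partner A carries a methyl group and the oxygen and is bonded to N8. C3 of partner B carries a methyl group and an amino group and is doubly bonded to C6, which carries two methyl groups. In the product C1 keeps its oxygen and its methyl group and is attached to C6, while C3 carries a methyl group and two amino groups. C1-C6 forms and N8-C3 forms, while C1-N8 breaks and C3-C6 drops to a single bond. The reacting atoms C1, C6, C3 and N8 make up a ring of four atoms at the transition state.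

The forecaster pictured that ring as tight and costly to reach. The forecaster thought that partial double-bond character would make C1-N8 hard to break. It reasoned that no acid or base would be present to help the transfer. The forecaster concluded that these costs would all appear in the barrier. The forecaster judged that turning an amide into a ketone and a carbon with two amino groups would be an unfavourable trade. It concluded that the step should be endothermic and that the transition state should therefore be late. The forecaster expected the two bonds to nitrogen to have similar lengths there, with N8-C3 slightly the shorter.

What does the saddle point look like? The optimised structure has a single imaginary frequency of 346i cm-1, and the path has a single stage. The bond that breaks opens the comparison, with a C1-N8 distance of 1.37 Å at the reactant end of the path and a C1-N8 distance of 1.58 Å at the transition state. The forecast of 2.00 Å for C1-N8 was 0.42 Å too long. The new bond to C3 comes next, with an N8-C3 distance of 1.47 Å at the product end of the path and an N8-C3 distance of 2.11 Å at the transition state. The forecast of 1.95 Å for N8-C3 was 0.16 Å too short. The carbon-carbon bond completes the set of lengths, with a C1-C6 distance of 1.70 Å and a C1-C6 distance of 1.55 Å at the product end of the path.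

How far has each bond come at the saddle point? By bond order is meant the Wiberg bond order in the IAO basis, by charge the IAO charge, at B3LYP-D3(BJ)/def2-SVP. The optimised structure has C1-C6 with a bond order of 0.72 at the transition state, N8-C3 with a bond order of 0.33 and C1-N8 with a bond order of 0.78. Between the two carbons of partner B stands C3-C6 with a bond order of 1.04. C1-C6 stands at 77% of its change in bond order. N8-C3 stands at 33% of its change in bond order, and C1-N8 stands at 36% of its change in bond order. On average the three forming and breaking bonds stand at 48% of their change in bond order. The blind forecast that the transition state would be late does not hold: the transition state is central.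

Turning to the sequence, along the path N8-C3 lags behind C1-C6, and along the path C1-C6 changes before C1-N8. Motion along the saddle point gives a further view of the three bonds. Of the stretching of the three forming and breaking bonds in the imaginary mode, N8-C3 makes up 77%. Of the stretching of the three forming and breaking bonds in the imaginary mode, C1-C6 makes up 15%. Of the stretching of the three forming and breaking bonds in the imaginary mode, C1-N8 makes up 8%.

Next come the electrons. The calculation places the HOMO of partner B at -5.0 eV at B3LYP-D3(BJ)/def2-SVP and the LUMO of partner A at 0.8 eV at B3LYP-D3(BJ)/def2-SVP. The gap from the HOMO of partner A to the LUMO of partner B at B3LYP-D3(BJ)/def2-SVP, 7.9 eV, is larger than the gap from the HOMO of partner B to the LUMO of partner A at B3LYP-D3(BJ)/def2-SVP, 5.9 eV. Charge passes between the two molecules on the way to the saddle point: partner B has given up 0.41 e of charge at the transition state, and partner A has taken up 0.41 e of charge at the transition state.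

For the energies that now come, barriers are counted from the complex of the two partners; unless something else is named they are given in electronic energy, in the gas phase, at ωB97M-V/def2-TZVP//B3LYP-D3(BJ)/def2-SVP. The step as a whole comes with a reaction energy of 2.2 kcal/mol in electronic energy between the minima at the two ends of the path at ωB97M-V/def2-TZVP//B3LYP-D3(BJ)/def2-SVP in the gas phase. Which partner pays for the shape of the saddle point? The electronic distortion energy of partner B at B3LYP-D3(BJ)/def2-SVP in the gas phase, 25.7 kcal/mol, is smaller than that of partner A, 48.8 kcal/mol. Against these costs stands an electronic interaction energy of -33.5 kcal/mol between the two distorted partners at the transition state at B3LYP-D3(BJ)/def2-SVP in the gas phase.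

How high is the barrier? The climb comes out as a barrier of 41.0 kcal/mol in electronic energy above the separated molecules at B3LYP-D3(BJ)/def2-SVP in the gas phase. Next stands a barrier of 49.3 kcal/mol in electronic energy above the complex of the two partners at B3LYP-D3(BJ)/def2-SVP in the gas phase. One caution: in a basis of this size each partner borrows the other's basis functions once the two are close, which lowers the complex and the transition state by a few kcal/mol against the separated molecules (basis-set superposition). A further functional gives a barrier of 50.2 kcal/mol in electronic energy above the complex of the two partners at M06-2X/def2-TZVP//B3LYP-D3(BJ)/def2-SVP in the gas phase. The last figure is a barrier of 48.3 kcal/mol in electronic energy above the complex of the two partners at ωB97M-V/def2-TZVP//B3LYP-D3(BJ)/def2-SVP in the gas phase. The blind forecast of 48.0 kcal/mol for the barrier in electronic energy above the complex of the two partners at ωB97M-V/def2-TZVP//B3LYP-D3(BJ)/def2-SVP in the gas phase was 0.3 kcal/mol too low, which counts as a hit.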